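The furan `CO[c:7]1[cH:6][cH:5][cH:4]o1` carries a methoxy group on C7, right beside the ring oxygen, while C4, on the other side of that oxygen, carries only a hydrogen. The aldehyde `[O:9]=[CH:3]C(F)F` has a difluoromethyl group on its carbonyl carbon C3, and O9 is its carbonyl oxygen. The reaction as drawn is `CO[c:7]1o[cH:4][cH:5][cH:6]1.FC(F)[CH:3]=[O:9]>>CO[C@:7]12O[C@H:4]([CH:5]=[CH:6]1)[C@@H:3](C(F)F)[O:9]2`.

As drawn, from left to right, this step is a hetero-Diels-Alder reaction of a diene with a heterodienophile.

Two bonds form, C4-C3 and C7-O9. C3-O9 drops to a single bond. C5-C6 rises to a double bond, and C4-C5 and C6-C7 each drop to a single bond. In the product, C7 bears three oxygens: the methoxy oxygen, the old ring oxygen and O9. At the saddle point the reacting atoms form a ring of six atoms, and the shape is exo.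

The forecaster reasoned that a furan would be a poor diene because its ring stabilisation would be lost. The forecaster mistakenly thought that a carbonyl partner would give weaker carbon-oxygen bonds than an alkene would give carbon-carbon bonds; in fact such single bonds are typically similar in strength, and the real cost is losing the carbonyl's stronger π bond. The forecaster expected the new orthoester centre at C7 to add some stabilisation. The forecaster concluded that the step would be only modestly downhill.

Now for the energies. Energies are given in electronic energy at ωB97M-V/def2-TZVP//B3LYP-D3(BJ)/def2-SVP in the gas phase and a barrier is counted from the separated molecules, unless something else is named. The calculation gives a 7.9 kcal/mol barrier at ωB97M-V/def2-TZVP//B3LYP-D3(BJ)/def2-SVP in the gas phase, in electronic energy, above the separated molecules. On the height of this climb, the blind forecast of 22.0 kcal/mol for the barrier in electronic energy above the separated molecules at ωB97M-V/def2-TZVP//B3LYP-D3(BJ)/def2-SVP in the gas phase proved 14.1 kcal/mol too high.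

That count starts from the two molecules apart. The path itself starts from the complex of the two partners, a second possible zero. That second zero brings a 12.1 kcal/mol barrier at ωB97M-V/def2-TZVP//B3LYP-D3(BJ)/def2-SVP in the gas phase, in electronic energy, above the complex of the two partners. Counted from the complex of the two partners the barrier in electronic energy at B3LYP-D3(BJ)/def2-SVP in the gas phase is 7.8 kcal/mol higher than counted from the separated molecules. Keep basis-set superposition in mind: with a double-zeta basis, partners that sit close use each other's basis functions, so the complex and the saddle point both come out a few kcal/mol too low relative to the separated molecules.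

Now the geometries stay fixed, and only the method for the energy changes. On the geometries optimised at B3LYP-D3(BJ)/def2-SVP, the saddle point's and those of the minima on both sides, the barrier in electronic energy above the separated molecules in the gas phase comes to 4.8 kcal/mol at B3LYP-D3(BJ)/def2-SVP, 3.4 kcal/mol at B3LYP-D3(BJ)/6-31G(d), 4.9 kcal/mol at M06-2X/6-31G(d) and 7.9 kcal/mol at ωB97M-V/def2-TZVP. One comparison concerns the basis set: going from B3LYP-D3(BJ)/def2-SVP to B3LYP-D3(BJ)/6-31G(d)//B3LYP-D3(BJ)/def2-SVP, in electronic energy in the gas phase, lowers the barrier, counted from the separated molecules, by 1.4 kcal/mol. A second concerns the functional: going from B3LYP-D3(BJ)/def2-SVP to M06-2X/6-31G(d)//B3LYP-D3(BJ)/def2-SVP, in electronic energy in the gas phase, moves the barrier, counted from the separated molecules, by 0.1 kcal/mol: the two values count as about the same.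

What remains is where the step leads. The step has a reaction energy of -13.1 kcal/mol at ωB97M-V/def2-TZVP//B3LYP-D3(BJ)/def2-SVP in the gas phase, in electronic energy, between the separate, relaxed molecules of the two sides. Its path has a reaction energy of -8.8 kcal/mol at ωB97M-V/def2-TZVP//B3LYP-D3(BJ)/def2-SVP in the gas phase, in electronic energy, between the minima at the two ends of the path. That path also shows a reaction energy of -1.4 kcal/mol at B3LYP-D3(BJ)/def2-SVP in the gas phase, in electronic energy, between the minima at the two ends of the path. The blind forecast of -8.0 kcal/mol for the reaction energy in electronic energy between the separate, relaxed molecules of the two sides at ωB97M-V/def2-TZVP//B3LYP-D3(BJ)/def2-SVP in the gas phase proved 5.1 kcal/mol too high.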